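`CC(=O)OC[C@:5]1(c2ccccc2)[CH2:1][C:8](=O)[O:3]1`

As drawn, C5 bears a phenyl ring and an acetoxymethyl group, C1 is a methylene carbon with two hydrogens, and C8 is a carbonyl carbon with none: `CC(=O)OC[C@:5]1(c2ccccc2)[CH2:1][C:8](=O)[O:3]1>>CC(=O)OC[C:5](c1ccccc1)=[CH2:1].O=[C:8]=[O:3]`. As drawn, from left to right, this step is a loss of carbon dioxide from a beta-lactone ([2+2] cycloreversion to an alkene). The reactant, `CC(=O)OC[C@:5]1(c2ccccc2)[CH2:1][C:8](=O)[O:3]1`, holds a four-membered ring, a cyclic ester with one oxygen among its members. Within that ring, C5 is bonded to C1 and to the oxygen O3, and C8 is bonded to C1 and to O3; the other oxygen on C8 is a carbonyl oxygen outside the ring. The acetoxymethyl group is a methylene carbon bonded to C5 and to the oxygen of an acetate ester. C5 is the one stereocentre of the reactant, and the drawing fixes its configuration. The product side consists of two separate molecules. One is the alkene `[CH2:1]=[C:5](COC(C)=O)c1ccccc1`, with both of its substituents on C5 and a terminal methylene end at C1; C5 has three neighbours there and is no longer a stereocentre. The other is carbon dioxide, `O=[C:8]=[O:3]`, made up of C8, O3 and the carbonyl oxygen of the reactant. Two bonds break: C1-C8, between the methylene carbon and the carbonyl carbon, and C5-O3, between the substituted ring carbon and the ring oxygen. C1-C5 rises to a double bond, the alkene bond of the product. O3-C8 also rises to a double bond, one of the two carbon-oxygen double bonds of carbon dioxide. The geometries come from B3LYP-D3(BJ)/def2-SVP and stay the same at both levels; electronic energies in the gas phase are used throughout; by reaction energy is meant the difference between the separate, relaxed molecules of the two sides. The reaction energy of this step is -8.4 kcal/mol at B3LYP-D3(BJ)/def2-SVP, -15.0 kcal/mol at B3LYP-D3(BJ)/def2-TZVP; that is a shift of -6.6 kcal/mol. For this class (172 counted steps), the median shift is -6.0 kcal/mol, with eight of ten between -6.7 kcal/mol and -5.1 kcal/mol; this step is among those counted and lies inside that span. On a further step of the class, the reaction energy at B3LYP-D3(BJ)/def2-TZVP is estimated as the one at B3LYP-D3(BJ)/def2-SVP less 6.0 kcal/mol, usually to within 0.9 kcal/mol (how far that span reaches from its median); what the margin covers is the shift's spread among the counted steps, not the error of either level. This step by the rule: -8.4 kcal/mol less 6.0 kcal/mol comes to -14.4 kcal/mol, against -15.0 kcal/mol at B3LYP-D3(BJ)/def2-TZVP; the difference, 0.6 kcal/mol, is inside the margin.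

How often such an estimate holds was counted on some computed cases of the class; for further cases it may hold less often.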